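`CCO[C:9](/[CH:8]=[N:2]/C)=[C:7](\C)[CH3:4]`

You have an ethoxy group on C9, a methyl group on N2, and two methyl groups on C7, one of which is C4, the carbon that carries H4, in this reaction: `CCO[C:9](/[CH:8]=[N:2]/C)=[C:7](\C)[CH3:4]>>CCO/[C:9](=[CH:8]/[NH:2]C)[C:7](C)=[CH2:4]`. As drawn, from left to right, this step is a [1,5] sigmatropic shift of hydrogen from a methyl group, cis to the imine carbon and facing the lone pair of nitrogen, to the nitrogen of a 1-azadiene, giving a dienamine. What is the molecule on the left? It is an open chain in which N2 is double-bonded to C8, C8 is single-bonded to C9, and C9 is double-bonded to C7; N2 bears no hydrogen, and C8 bears one. What is the molecule on the right? Here N2 is an amine nitrogen bearing the former H4, its methyl group and C8; C9, with its ethoxy group, is double-bonded to C8, and C7 is double-bonded to C4, a methylene end. Which bonds are new, and which are gone? H4-N2 forms and H4-C4 breaks: H4 passes from C4 to N2, leaving C4 with two hydrogens. What happens to the bonds between? C4-C7 rises to a double bond, and C9-C8 rises to a double bond. C7-C9 drops to a single bond, and C8-N2 drops to a single bond. The energies are electronic, in the gas phase; the geometries come from B3LYP-D3(BJ)/def2-SVP and stay the same at both levels; a reaction energy is the difference between the reactant and the product, each at its lowest located minimum. This step's reaction energy is 5.3 kcal/mol at M06-2X/def2-TZVP and 6.1 kcal/mol at ωB97M-V/def2-TZVP, a shift of +0.8 kcal/mol. Among the 71 steps counted for this class, the median shift is +1.1 kcal/mol, with eight of ten between +0.7 kcal/mol and +1.4 kcal/mol; this step is among those counted and lies inside that span. For a further step in this class, add 1.1 kcal/mol to the value at M06-2X/def2-TZVP, and the result estimates that step's reaction energy at ωB97M-V/def2-TZVP, usually to within 0.4 kcal/mol, that span's farthest reach from its median; such a margin covers the move from one level to the other and says nothing of the error left at the second. Worked on this step, 5.3 kcal/mol plus 1.1 kcal/mol makes 6.4 kcal/mol; at ωB97M-V/def2-TZVP the calculation gives 6.1 kcal/mol; the difference, 0.3 kcal/mol, is inside the margin.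

How often such an estimate holds was counted on some computed cases of the class; for further cases it may hold less often.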